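`[N-:2]=[N+:9]=[O:7].COC[CH:4]=[CH2:1]`

A ring of five atoms, C4, C1, N2, N9 and O7, is where the bonds change in `[N-:2]=[N+:9]=[O:7].COC[CH:4]=[CH2:1]>>COC[C@@H:4]1[O:7][N:9]=[N:2][CH2:1]1`. One molecule is nitrous oxide, an unbranched chain of three atoms with the oxygen O7 at one end, the nitrogen N2 at the other and the nitrogen N9 between them; as drawn, N9 bears a positive formal charge and N2 a negative one. The other molecule is allyl methyl ether, whose alkene joins the methylene end C1 to C4, and C4 carries one hydrogen and a methoxymethyl group. In one step, a new bond O7-C4 forms at the substituted carbon and a new bond N2-C1 forms at the methylene end, while C4-C1 and O7-N9 each drop to a single bond. The product is a neutral five-membered ring in which C4 now bears O7 beside its methoxymethyl group, and C1, a ring methylene, bears N2.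

The numbers of 32 reactions of our own computing, each, as drawn, a 1,3-dipolar cycloaddition of nitrous oxide to an alkene, stand together on a card (a summary in numbers, counted over reactions of one class) of this reaction's class; these reactions all pair nitrous oxide with N-allylmaleimide, or a monosubstituted or 1,1-disubstituted alkene; of each the card counts the path that bonds the substituted carbon of the alkene to the oxygen end of the dipole. Electronic energies throughout, at ωB97M-V/def2-TZVP//B3LYP-D3(BJ)/def2-SVP in the gas phase; barriers are measured from the separated molecules. On the card the middle eight tenths of the barriers run from 27.0 kcal/mol to 28.4 kcal/mol, around a median of 27.8 kcal/mol. The card checks itself: one member is left out and estimated by the median of the rest, and so each in turn; the mean miss is 0.6 kcal/mol, and for 97% of the members the estimate comes within two kcal/mol. Made without this reaction, the estimate is 27.8 kcal/mol. 28.4 kcal/mol is the barrier from this reaction's own calculation. Of the card's barriers eight in ten fill a range, and this one lies at its upper edge, within 0.1 kcal/mol of that end. The estimate is 0.6 kcal/mol too low; this miss is about as large as the card's mean error, 0.6 kcal/mol. At the saddle point, for O7-C4 eight of ten of the card's reactions have 2.11 Å to 2.23 Å, the card estimates 2.13 Å, and the calculation gives 2.08 Å; for N2-C1 eight of ten of the card's reactions have 1.91 Å to 2.01 Å, the card estimates 1.97 Å, and the calculation gives 2.00 Å.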